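The fluoro member: `C[SiH:6](C)[CH2:4]/[CH:3]=[CH:9]/F>>C[SiH:6](C)[C@H:9](F)[CH:3]=[CH2:4]`. The tert-butyl member: `CC(C)(C)/[CH:9]=[CH:3]/[CH2:4][SiH:6](C)C>>CC(C)(C)[C@H:9]([SiH:6](C)C)[CH:3]=[CH2:4]`. One class holds both reactions shown: taken from left to right as drawn, either one is a 1,3-silyl shift of an allylsilane.

The single change between the two reactions is the group on C9: the fluoro member has a fluorine atom there, the tert-butyl member a tert-butyl group. On the left-hand side of each reaction stands an allylsilane. Its silicon atom Si6 carries two methyl groups and a hydrogen and is bonded to the methylene carbon C4; C4 is bonded to C3, and C3 is joined to C9 by a double bond. On the right-hand side stands an isomer with a terminal alkene, in which C4 is the methylene end, and with a stereocentre at C9. In both members the right-hand side has the Si6-C9 bond, which the left-hand side lacks, and the Si6-C4 bond is lost. C3-C9 drops to a single bond, and C4-C3 rises to a double bond. On each side the changed group stands directly on C9, an atom whose bonds change. C3 is the neighbouring carbon, and C4 lies one carbon further off. On the right-hand side, the group shares C9 with Si6.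

The four numbers rest on the structures optimised at B3LYP-D3(BJ)/def2-SVP, on which the harmonic frequencies are computed at the same level; what is compared throughout is the reaction energy at B3LYP-D3(BJ)/def2-SVP in the gas phase; a difference of 1.0 kcal/mol or less is too close to call; above that, the lower reaction energy is the more negative or less positive one; for both members the reaction energy is taken between the reactant and the product, each at its lowest located minimum, right-hand side less left-hand side; the conditions behind a free energy are an ideal gas at 1 atm for each molecule, and 298.15 K. In electronic energy the reaction energy of the fluoro member is 5.7 kcal/mol and that of the tert-butyl member 4.2 kcal/mol: a difference of 1.5 kcal/mol, and the tert-butyl member lies lower. The fluoro member's reaction energy in free energy amounts to 5.6 kcal/mol, the tert-butyl member's to 5.8 kcal/mol; neither is named as the lower, since 0.2 kcal/mol is too close to call. The tert-butyl member's reaction energy less the fluoro member's equals the energy of an exchange on paper, in which the tert-butyl member's reaction runs forwards and the fluoro member's backwards. On going from electronic energy to free energy the reaction energy of the fluoro member shifts by -0.1 kcal/mol, the one of the tert-butyl member by +1.6 kcal/mol; the difference reads -1.5 kcal/mol in electronic energy and +0.2 kcal/mol in free energy and so changes by 1.7 kcal/mol. In this class, where 241 pairs of 183 reactions are counted, 0.4 kcal/mol is the median size of a difference's change, 0.4 kcal/mol that of a reaction energy's shift; in eight pairs out of ten the change is 0.9 kcal/mol or less; for the 133 pairs that can be ranked in electronic energy, the ranking in free energy is the same in 111, reversed in none and too close to call in 22; that count includes this pair. If a further pair from the class is to be judged, take the difference as it stands in electronic energy and use that value in free energy: eight pairs out of ten stay within 0.9 kcal/mol; in 111 of the 133 ranked pairs the lower member stays the same; in this class one reaction energy alone shifts no more than a difference changes: 0.4 kcal/mol against 0.4 kcal/mol in the median; whether the harmonic treatment is right in itself, these counts do not say. The rule, applied to this pair, misses by 1.7 kcal/mol, outside the 0.9 kcal/mol allowed; the ranking that can be given in electronic energy, with the tert-butyl member lower, is too close to call in free energy.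

How often such an estimate holds was counted on some computed cases of the class; for further cases it may hold less often.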